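Let us start at the reactant end, with both molecules still drawn as they are. On the left of the board we have carbon monoxide, `[C-:5]#[O+:4]`, whose carbon is C5 and whose oxygen is O4. Next to it stands `[H]/N=[C:1](\N=C)[O:8]C`. Its carbon C1 carries three things: an imine nitrogen with a hydrogen on it, a second nitrogen that is doubly bonded to a methylene end, and the methoxy oxygen O8. The product is `[H]/N=[C:1](\N=C)[C:5](=[O:4])[O:8]C`, and there C5 sits between C1 and O8, as the carbonyl carbon of a methyl ester group.

We read the bookkeeping straight off the drawings. C5-C1 forms. C5-O8 forms. C1-O8 breaks. The single carbon C5 is pushed into the bond that joined C1 and O8, so at the saddle point C5, C1 and O8 make a ring of three atoms, and O4 hangs outside that ring on C5.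

What do we want to know as we walk along? How high is the climb? Where on the way does the top lie? And of the two new bonds at C5, which one changes before the other?

Before any value goes on the board, two conventions. For everything about how much of a bond is there, the bond orders are of Wiberg's kind, in the IAO basis and the charges are IAO charges. For the energies, what follows is electronic energy at B3LYP-D3(BJ)/def2-SVP in the gas phase wherever nothing else is named, with each barrier counted from the complex of the two partners.

Now we walk. We stop on the way up and look at the triangle: how close C5 stands to each of its two new neighbours, and what is left of the old link between C1 and O8. In the calculation, at 24% of the stretch of the path in which the bonds change the electronic energy at B3LYP-D3(BJ)/def2-SVP in the gas phase is 43.7 kcal/mol above the complex of the two partners, with C5-C1 at 1.90 Å (bond order 0.30), C5-O8 at 2.05 Å (0.21), C1-O8 at 1.51 Å (0.81).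

Next we ask for the top of the path. On where it lies, the transition state comes at 42% of the stretch of the path in which the bonds change. Its height comes out as a barrier in electronic energy above the complex of the two partners at B3LYP-D3(BJ)/def2-SVP in the gas phase that comes to 62.2 kcal/mol. A single-point energy on the same geometries yields a barrier in electronic energy above the complex of the two partners at ωB97M-V/def2-TZVP//B3LYP-D3(BJ)/def2-SVP in the gas phase that comes to 68.9 kcal/mol.

That leaves the question about the two new bonds at C5. Both partners of C5 are right there in the small ring, and the drawings alone cannot tell us the sequence. As for that sequence, along the path C5-C1 changes before C5-O8. The computed profile has its own word on its shape too: the path runs in one stage.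

Finally we go on to the product end and look at the same three distances once again, now with C5 seated between C1 and O8 as the ester carbon and the methoxy oxygen moved over to it. Here at 99% of the stretch of the path in which the bonds change the electronic energy at B3LYP-D3(BJ)/def2-SVP in the gas phase is 5.3 kcal/mol above the complex of the two partners, with C5-C1 at 1.52 Å (bond order 0.90), C5-O8 at 1.37 Å (0.97), C1-O8 at 2.29 Å (0.04).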